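Look at which groups sit on the reacting atoms in `CC(=O)[N-:8][N+:6](C)=[CH2:2].C=CC[CH:9]=[CH2:7]>>C=CC[C@H:9]1[N:8](C(C)=O)[N:6](C)[CH2:2][CH2:7]1`. As drawn, from left to right, this step is a 1,3-dipolar cycloaddition of an azomethine imine to an alkene. What do you find at each end of the azomethine imine, `CC(=O)[N-:8][N+:6](C)=[CH2:2]`? N8 carries the negative formal charge and an acetyl group, while C2 is a methylene end, double-bonded to N6, which carries the positive formal charge and a methyl group. And on the alkene, `C=CC[CH:9]=[CH2:7]`? C7 is a methylene end, and its double-bond partner C9 bears the allyl group. Which bonds must change? Two bonds form: C2 joins C7, giving the new bond C2-C7, and N8 joins C9, giving the new bond N8-C9. C2-N6 drops to a single bond, and C7-C9 drops to a single bond. What do you get? The product, `C=CC[C@H:9]1[N:8](C(C)=O)[N:6](C)[CH2:2][CH2:7]1`, is a five-membered ring that runs N8, N6, C2, C7, C9, and neither nitrogen in it bears a formal charge. As you can see from the drawing, C9 is a stereocentre there. The barriers told here are electronic energies, all at B3LYP-D3(BJ)/def2-SVP; as its zero a barrier has the separated molecules; every structure stays as optimised in the gas phase; a solvent model changes the energy alone. In the gas phase this step's barrier is 5.4 kcal/mol; in a conductor-like polarizable continuum model of acetonitrile it is 6.8 kcal/mol, a shift of +1.4 kcal/mol with the change of medium. Looking at all 221 counted steps of this class, a median shift of +3.0 kcal/mol is found, and a span of +1.4 kcal/mol to +5.1 kcal/mol for eight of ten; this step, itself counted, lies at the lower edge of that span. Should a further step of the class come up, the class's rule gives that step's barrier in the conductor-like model of acetonitrile as the one in the gas phase plus 3.0 kcal/mol, in most cases within 2.1 kcal/mol, the span's greatest distance from the median; the margin is on the shift alone, not on how true the continuum model is; the margin of this class is larger than half of its median shift (2.1 kcal/mol against 3.0 kcal/mol): in eight of ten counted steps the barrier shifts the same way, by +1.4 kcal/mol at one end and +5.1 kcal/mol at the other. On the present step 5.4 kcal/mol plus 3.0 kcal/mol comes out at 8.4 kcal/mol; the calculation in the conductor-like model of acetonitrile gives 6.8 kcal/mol, so that 1.6 kcal/mol lies between the two, inside the margin; without the 3.0 kcal/mol of the rule the gap is 1.4 kcal/mol, the smaller of the two: here the 3.0 kcal/mol takes the estimate further off.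

How often such an estimate holds was counted on some computed cases of the class; for further cases it may hold less often.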